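The bonds to be made and broken are read off the labelled reaction `[H]/N=[CH:3]/[O:6]C.C=[C:7]=[N:2]C>>[H]/N=[CH:3]/[N:2](C)[C:7](=C)[O:6]C`. In this step, as in every member of its class, a carbon-nitrogen bond forms, a carbon-oxygen bond forms, a carbon-oxygen bond breaks and a carbon-nitrogen double bond becomes a single bond; the members are steps that start from two molecules, all from a public data set and recomputed here. Membership goes by the changing bonds and by which of them share an atom, not by what else the molecules bear; the largest member has 10 non-hydrogen atoms. Here N2-C3 and C7-O6 are the new bonds, C3-O6 breaks, and N2-C7 drops to a single bond. The pair C3 and O6 comes from one reactant, methyl formimidate, and the pair N2 and C7 from the other, a ketenimine with a methyl group on nitrogen. In the imidate, C3 carries one hydrogen, a double bond to an imine nitrogen that bears a hydrogen of its own, and O6, whose other bond goes to a methyl group. In the ketenimine, C7 is the middle atom of a chain of three, double-bonded on one side to a methylene end and on the other to N2, which carries the methyl group. Neither reactant holds a ring or a formal charge. At the saddle point, the reacting atoms N2, C3, O6 and C7 form a ring of four atoms. The product is an open chain: N2 now bears C3, C7 and its methyl group through three single bonds, C3 bears N2 in place of O6, and C7 bears the methoxy group beside its methylene end. Gas phase, electronic energies, barriers from the separated molecules; the geometries come from B3LYP-D3(BJ)/def2-SVP. 56.2 kcal/mol at M06-2X/def2-TZVP, 54.6 kcal/mol at ωB97M-V/def2-TZVP: this step's barrier moves by -1.6 kcal/mol between the two. That move has a median of -2.6 kcal/mol in its class (70 steps computed alike) and runs from -3.7 kcal/mol to -1.7 kcal/mol in eight of ten: this step lies over the upper end of that span. For a next step computed alike expect the barrier at ωB97M-V/def2-TZVP within 1.1 kcal/mol of its barrier at M06-2X/def2-TZVP plus the class's median: the sum lay that near in eight of ten or more of the steps counted. Left as it stands, this step's 56.2 kcal/mol at M06-2X/def2-TZVP lies 1.6 kcal/mol from its barrier at ωB97M-V/def2-TZVP; adding the median gives 53.6 kcal/mol and leaves 1.0 kcal/mol: within the allowance; the allowance is the longer of the span's two sides from the median, so a step beyond the end nearer the median can still lie within the allowance. This step belongs to the 70 steps counted.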